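The forecaster had two drawn molecules and the bonds marked as changing, and nothing else: no energy, no length and no charge from the calculation. It could not see how high the climb is or where along the path the saddle point sits. What stood before it was this: `C=C[N:3]=[N+:1]=[N-:2].c1coc([C:5]#[CH:7])c1>>C=C[n:3]1[n:1][n:2][c:5](-c2ccco2)[cH:7]1`.

The step drawn here, read from left to right, is a 1,3-dipolar cycloaddition of an azide to an alkyne.

Partner A is `C=C[N:3]=[N+:1]=[N-:2]`, which bears N1, N2 and N3, and partner B is `[CH:7]#[C:5]c1ccco1`, which bears C5 and C7. In the drawing, N1 is the middle atom of the chain of three nitrogens, N3 carries the vinyl group and N2 stands at the open end of the chain. C7 is the alkyne carbon that bears the hydrogen, and C5 carries the furan ring. N3-C7 forms and N2-C5 forms, and these two new bonds tie the ends of the nitrogen chain to the ends of the triple bond. The product is a ring of five atoms, three nitrogens and two carbons, with the vinyl group on one nitrogen and the furan ring on one carbon.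

From these structures the forecaster reasoned that the vinyl group would conjugate with the azide and that the furan ring would polarize the triple bond slightly. This pair should then react a bit more readily than a plain azide with a plain alkyne. The forecaster expected the barrier to remain that of an uncatalyzed thermal step, because both partners should have to bend. The forecaster expected the two forming bonds to differ at the saddle point. It reasoned that N3-C7 should be the shorter one, because the bare end of the alkyne should offer the larger orbital coefficient. It reasoned that N2-C5 should be the longer one, because conjugation with the furan ring should weaken the coefficient on C5. The forecaster pictured both partners as only partly bent at the saddle point. It concluded that the transition state should sit midway along the path, neither like the reactants nor like the product.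

Now the height of the climb. Unless something else is named, an energy here is an electronic energy with zero-point energy at ωB97M-V/def2-TZVP on geometries from B3LYP-D3(BJ)/def2-SVP in the gas phase and a barrier is counted from the separated molecules.

Keeping the structures of the saddle point and of the minima on both sides as B3LYP-D3(BJ)/def2-SVP gave them, the barrier in electronic energy with zero-point energy above the separated molecules in the gas phase is 13.9 kcal/mol at B3LYP-D3(BJ)/def2-SVP, 18.0 kcal/mol at B3LYP/6-31G(d), 22.4 kcal/mol at M06-2X/def2-TZVP, 18.2 kcal/mol at ωB97X-D/def2-SVP and 19.9 kcal/mol at ωB97M-V/def2-TZVP.

The blind forecast of 23.5 kcal/mol for the barrier in electronic energy with zero-point energy above the separated molecules at ωB97M-V/def2-TZVP//B3LYP-D3(BJ)/def2-SVP in the gas phase came out 3.6 kcal/mol too high.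

For the whole step, from the two starting molecules to the ring, the calculation reaches a reaction energy that comes to -69.7 kcal/mol between the separate, relaxed molecules of the two sides, in electronic energy with zero-point energy at ωB97M-V/def2-TZVP//B3LYP-D3(BJ)/def2-SVP in the gas phase.

What does each molecule pay at the saddle point? Taking that structure apart into its two partners gives a first split of the energy. The electronic distortion energy of partner B at B3LYP-D3(BJ)/def2-SVP in the gas phase, 8.3 kcal/mol, is smaller than that of partner A, 16.8 kcal/mol. Set against these stands an electronic interaction energy of -11.7 kcal/mol between the two distorted partners at the transition state at B3LYP-D3(BJ)/def2-SVP in the gas phase.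

Next come the two new bonds, one at a time, in the optimised saddle-point structure. On the side of the vinyl group, the geometry has N3-C7 at 2.18 Å at the transition state.

The forecast of 2.15 Å for N3-C7 came out 0.03 Å too short, which counts as a hit.

On the side of the furan ring, the geometry has N2-C5 at 2.23 Å.

The forecast of 2.30 Å for N2-C5 came out 0.07 Å too long, which counts as a hit.

For scale, the finished ring has N3-C7 at 1.37 Å at the product end of the path and N2-C5 at 1.37 Å.

Lengths give one view of the saddle point, and the electrons give another. By bond order is meant the Wiberg bond order in the IAO basis, by charge the IAO charge, at B3LYP-D3(BJ)/def2-SVP. The new links stand at a bond order of 0.28 for N3-C7 at the transition state and a bond order of 0.27 for N2-C5. On the side of the old links stand a bond order of 2.15 for N1-N2 and a bond order of 2.45 for C7-C5. The two molecules still carry a net charge of 0.00 e on partner A at the transition state and a net charge of 0.00 e on partner B at the transition state.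

Where, then, does this structure sit on the path? N3-C7 stands at 22% of its change in bond order at the transition state, and N2-C5 stands at 21% of its change in bond order. The two forming bonds have made 22% of their change in bond order on average. At the transition state, N3-C7 and N2-C5 are about equally far along. The path runs in one stage, and along the path N3-C7 and N2-C5 change together.

The blind forecast that the transition state would be central does not hold: the saddle point is early.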